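`COC[C:8]1=[CH:2][C@H:5](c2ccccc2)[S:4](=O)(=O)[CH2:1]1`

A: Read the ring as drawn: five atoms, S4, C1, C8, C2 and C5. S4 carries two oxygens, C5 carries a phenyl group and one hydrogen, C8 carries a methoxymethyl group and is double-bonded to C2, and C1 is a methylene.

B: And the change itself? Which bonds are involved?

A: The reaction is `COC[C:8]1=[CH:2][C@H:5](c2ccccc2)[S:4](=O)(=O)[CH2:1]1>>COC[C:8](/[CH:2]=[CH:5]/c1ccccc1)=[CH2:1].O=[S:4]=O`. C5-S4 and C1-S4 break, and S4 leaves with its two oxygens. C5-C2 rises to a double bond, C8-C1 rises to a double bond, and C2-C8 drops to a single bond.

A: The step drawn here, read from left to right, is a cheletropic loss of sulfur dioxide from a 3-sulfolene to a diene.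

B: Where do the structures behind the energies come from?

A: The saddle point and the minima on both sides were optimised at B3LYP-D3(BJ)/def2-SVP. Every other level is a single point on those structures. Unless something else is named, an energy here is an electronic energy at B3LYP-D3(BJ)/def2-SVP in the gas phase, and a barrier is counted from the reactant at its lowest located minimum.

B: Then two questions are open. What does going to each of the other levels do to the barrier? And how high is the barrier at each of them?

A: Take the shifts in turn, beginning with the level that keeps the name of the same hybrid and carries another basis set. Going from B3LYP-D3(BJ)/def2-SVP to B3LYP/6-31G(d)//B3LYP-D3(BJ)/def2-SVP, in electronic energy in the gas phase, moves the barrier, counted from the reactant at its lowest located minimum, by 0.2 kcal/mol, which counts as about the same (this shift includes the effect of dropping the dispersion correction).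

B: What does the dispersion term do at the level of the structures?

A: At B3LYP-D3(BJ)/def2-SVP, in electronic energy, the D3(BJ) dispersion term raises the barrier, counted from the reactant at its lowest located minimum, by 1.4 kcal/mol.

B: And the two levels whose names differ in both parts?

A: Here is the one with the triple-zeta basis set: going from B3LYP-D3(BJ)/def2-SVP to PBE0-D3(BJ)/def2-TZVP//B3LYP-D3(BJ)/def2-SVP, in electronic energy in the gas phase, raises the barrier, counted from the reactant at its lowest located minimum, by 10.6 kcal/mol. Next, going from B3LYP-D3(BJ)/def2-SVP to ωB97X-D/6-311+G(d,p)//B3LYP-D3(BJ)/def2-SVP, in electronic energy in the gas phase, raises the barrier, counted from the reactant at its lowest located minimum, by 8.9 kcal/mol.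

B: Now the barriers themselves, in the same order.

A: Keeping the structures of the saddle point and of the minima on both sides as B3LYP-D3(BJ)/def2-SVP gave them, the barrier in electronic energy above the reactant at its lowest located minimum in the gas phase is 15.2 kcal/mol at B3LYP-D3(BJ)/def2-SVP, 15.4 kcal/mol at B3LYP/6-31G(d), 13.8 kcal/mol at B3LYP/def2-SVP, 25.8 kcal/mol at PBE0-D3(BJ)/def2-TZVP and 24.1 kcal/mol at ωB97X-D/6-311+G(d,p).

B: What about the two sides of the reaction, taken as separate molecules? How do they stand at each level?

A: For the sulfur dioxide and the open chain against the ring, the calculation arrives at a reaction energy in electronic energy between the separate, relaxed molecules of the two sides at B3LYP-D3(BJ)/def2-SVP in the gas phase that comes to 7.2 kcal/mol. Beside it stands a reaction energy in electronic energy between the separate, relaxed molecules of the two sides at B3LYP/6-31G(d)//B3LYP-D3(BJ)/def2-SVP in the gas phase that comes to -0.1 kcal/mol. Then comes a reaction energy in electronic energy between the separate, relaxed molecules of the two sides at B3LYP/def2-SVP//B3LYP-D3(BJ)/def2-SVP in the gas phase that comes to -2.6 kcal/mol. Next stands a reaction energy in electronic energy between the separate, relaxed molecules of the two sides at PBE0-D3(BJ)/def2-TZVP//B3LYP-D3(BJ)/def2-SVP in the gas phase that comes to 22.0 kcal/mol. The series closes with a reaction energy in electronic energy between the separate, relaxed molecules of the two sides at ωB97X-D/6-311+G(d,p)//B3LYP-D3(BJ)/def2-SVP in the gas phase that comes to 11.5 kcal/mol.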